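How do the two ways of joining this nitrone to this alkyne compare, and can the calculation name one of them as the path the pair takes?

Start with what both paths share, the same two molecules: `COc1cccc(/[CH:6]=[N+:5](/C)[O-:4])c1` and `FC[C:7]#[CH:1]`. Read the nitrone atom by atom. C6 carries a hydrogen and the methoxyphenyl ring, and it is double-bonded to N5. N5 carries a methyl group and the formal positive charge, and it is bonded to O4, which carries the formal negative charge. Now read the alkyne. C7 and C1 are joined by a triple bond; C7 bears the fluoromethyl group and C1 bears a hydrogen.

The reactive ends of the nitrone are C6 and O4, and the ends of the alkyne are C7 and C1. Join end to end and a five-membered ring closes. With a pencil you will see that there are two ways to pair those ends, and that pairing is all that differs between the paths.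

On the substituted carbon at carbon path, `COc1cccc(/[CH:6]=[N+:5](/C)[O-:4])c1.FC[C:7]#[CH:1]>>COc1cccc([C@@H:6]2[N:5](C)[O:4][CH:1]=[C:7]2CF)c1`, the new bonds are C6-C7 and O4-C1. The ring of the product, `COc1cccc([C@H:6]2[C:7](CF)=[CH:1][O:4][N:5]2C)c1`, has the fluoromethyl group on the ring carbon bonded to C6, while the ring carbon bonded to O4 keeps its hydrogen.

On the substituted carbon at oxygen path, `COc1cccc(/[CH:6]=[N+:5](/C)[O-:4])c1.FC[C:7]#[CH:1]>>COc1cccc([C@H:6]2[N:5](C)[O:4][C:7](CF)=[CH:1]2)c1`, the new bonds are C6-C1 and O4-C7. In its product, `COc1cccc([C@@H:6]2[CH:1]=[C:7](CF)[O:4][N:5]2C)c1`, the fluoromethyl group stands on the ring carbon bonded to O4.

Each path also does the same bookkeeping elsewhere: C6-N5 drops to a single bond, the triple bond between C7 and C1 is drawn double in the ring, and the formal charges are gone.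

That leaves three questions. How long are the new bonds at each transition state, and how far have they come? How high is each barrier? Can the two paths be told apart?

Take the bonds, and let bond order measure how far each has come: the bond orders are of Wiberg's kind, in the IAO basis, at B3LYP-D3(BJ)/def2-SVP. The saddle point of the substituted carbon at carbon path shows C6-C7 at 2.23 Å and O4-C1 at 2.00 Å at the transition state of the substituted carbon at carbon path. Along that path, C6-C7 has covered 31% of the way to its product bond order, and O4-C1 has covered 34% of the way to its product bond order.

Now swap the pairing of the atoms. The saddle point of the substituted carbon at oxygen path has C6-C1 at 2.14 Å and O4-C7 at 2.10 Å at the transition state of the substituted carbon at oxygen path. There, C6-C1 has covered 37% of the way to its product bond order, and O4-C7 has covered 29% of the way to its product bond order.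

With both structures in hand, we can turn to energy. Here the level is ωB97M-V/def2-TZVP//B3LYP-D3(BJ)/def2-SVP in the gas phase, energies are told in electronic energy and a barrier is measured from the separated molecules, save where something else is named. Put the two paths next to each other: the barrier in electronic energy above the separated molecules at ωB97M-V/def2-TZVP//B3LYP-D3(BJ)/def2-SVP in the gas phase on the substituted carbon at carbon path, 11.8 kcal/mol, and that on the substituted carbon at oxygen path, 12.5 kcal/mol, are about the same.

How wide is the gap between them? In the calculation, the barrier in electronic energy above the separated molecules at ωB97M-V/def2-TZVP//B3LYP-D3(BJ)/def2-SVP in the gas phase of the substituted carbon at oxygen path and that of the substituted carbon at carbon path lie 0.7 kcal/mol apart, which counts as about the same.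

So, can one path be named? The substituted carbon at carbon path and the substituted carbon at oxygen path lie too close to name a winner.

Where do the two transition states stand along their paths? The transition state is early in both paths.

And how do the two new bonds of the substituted carbon at carbon path compare with each other? O4-C1 and C6-C7 are about equally far along at the transition state of the substituted carbon at carbon path.

Next, look at the two rings themselves. The full step to the ring with the fluoromethyl group bonded through carbon to C6 comes to a reaction energy of -49.2 kcal/mol in electronic energy between the separate, relaxed molecules of the two sides at ωB97M-V/def2-TZVP//B3LYP-D3(BJ)/def2-SVP in the gas phase on the substituted carbon at carbon path. The ring with that group on the carbon bonded to O4 comes to a reaction energy of -48.2 kcal/mol in electronic energy between the separate, relaxed molecules of the two sides at ωB97M-V/def2-TZVP//B3LYP-D3(BJ)/def2-SVP in the gas phase on the substituted carbon at oxygen path.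

What do the barriers look like at the level that supplied the geometries? The barrier in electronic energy above the separated molecules at B3LYP-D3(BJ)/def2-SVP in the gas phase on the substituted carbon at oxygen path, 8.4 kcal/mol, is higher than that on the substituted carbon at carbon path, 6.9 kcal/mol.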